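How high is the barrier when the amide on an aromatic ring swings over? Three drawings are on my desk, and the same question hangs over each one. In each the step is a rotation around the bond from carbon to nitrogen of an N-aryl amide. Each drawing carries atom labels around its axis, and I will use them throughout. A neural network potential named OrbMol v2 produced both energies and geometries. Take the drawings one at a time and read what surrounds each axis.

First comes compound P: `c1c(c[c:2]([N:1]([C:4](C)=[O:5])[CH3:3])nc1)-c1cc2c(OC(=C(C(OCC#C)=O)[C@@H]2CC(=O)OCC#C)N)cc1`. Its nitrogen N1 holds the methyl group C3, the acetyl carbon C4 with its oxygen O5, and C2 of a pyridine ring, where C2 stands next to the ring nitrogen. Out beyond the pyridine lies a fused ring system with two ester arms, each ending in a propargyl group. The side of O5 of compound P is held by C2 at the start and by C3 at the end. A turn about C2-N1 of compound P comes with the motion. C4-N1 of compound P goes from 1.38 Å at the start to 1.45 Å in the transition state and to 1.38 Å at the end.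

Next comes compound Q: `[C@H]1(CC[C@H:10](CC1)[C:7](=[O:6])[N:9]([c:11]1ccc(cc1C)CN1CCN[C@@H](C)C1)[CH3:8])Oc1ccc(F)cc1`. Here N9 holds the methyl group C8, the carbonyl carbon C7 with O6, and C11 of a benzene ring that has a methyl group on the neighbouring ring carbon. The carbonyl carbon leads to C10 of a cyclohexane ring, which has a fluorophenoxy group on its far side, and a methylpiperazine hangs from the benzene ring through a methylene link. At the start C8 of compound Q stands on the side of O6, and at the end C11 does. C11-N9 of compound Q turns as well on the way, and the group joined through C7-C10 of compound Q turns as well. At the transition state C7-N9 of compound Q comes to 1.44 Å; it is 1.37 Å at the start and 1.37 Å at the end.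

Last comes compound R: `c1cccc(-c2cn3cc(n[c:13](c3n2)[NH:14][C:15](=[O:12])[c:16]2cccs2)-c2ccccc2)c1`. Its nitrogen N14 holds only the hydrogen H14 beside the carbonyl carbon C15 and C13 of a fused pair of nitrogen rings with two phenyl groups. The carbonyl carbon carries a thiophene ring through C16, the ring carbon next to sulfur. H14 and C13 of compound R trade places: H14 is on the side of O12 at the start, C13 at the end. N14-C13 of compound R turns as well on the way, and the group joined through C15-C16 of compound R turns as well. At the start C15-N14 of compound R is 1.39 Å, at the saddle point 1.46 Å, at the end 1.39 Å.

How do the three barriers rank? Barriers start from the starting minimum, in gas-phase electronic energy. The computation returns a barrier of 12.1 kcal/mol for compound P and a saddle point 22.1 kcal/mol above the start for compound Q. It also gives a saddle point 4.8 kcal/mol above the start for compound R. A single starting conformer stands behind each barrier. Counted from the start, the final form of compound P is 1.2 kcal/mol higher. The potential approximates ωB97M-V/def2-TZVPD. Counted from the start, the final form of compound Q is 9.4 kcal/mol higher. Each molecule has one located saddle point here, and more may exist. The end minus the start of compound R comes to 0.4 kcal/mol, and the two count as level. Read side by side, the three axes line up in one order. The barriers rise in the order compound R, compound P, compound Q. Keep each whole drawing in view when you read that order. These molecules differ in more than the groups beside the axis.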